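How does the step `[CH3:6][OH:8].N#Cc1cccc(C[CH:1]=[O:7])c1>>[CH2:6]=[O:8].N#Cc1cccc(C[CH2:1][OH:7])c1` run, and how high is its barrier?

Good question; start with what the drawing puts on the reacting atoms. C6 is the carbon of the methanol, and it carries the hydroxyl oxygen O8, which bears H8, while H6 is one of the three hydrogens on C6. C1 is the aldehyde carbon of the other molecule, double-bonded to O7, and a methylene group joins it to a benzene ring that carries a cyano group. Two bonds form, H6-C1 and H8-O7, and two break, H6-C6 and O8-H8. C6-O8 rises to a double bond, and C1-O7 drops to a single bond.

The step drawn here, read from left to right, is an uncatalysed transfer of two hydrogens from an alcohol to a carbonyl group.

From the structures alone one would expect both hydrogens to cross through a single cyclic arrangement of C6, O8, H8, O7, C1 and H6. The forecaster reasoned that the path should then run in one stage, with no intermediate. It argued that a neutral hydride transfer would be costly without a catalyst or metal to polarize the carbonyl group. The forecaster judged that the aldehyde at C1 would be only weakly activated, and it thought the cyano group too distant to help. The forecaster judged the proton's move from O8 toward O7 to be the cheaper motion. It reasoned that this move would make the bond from C6 to H6 easier to break, so O8-H8 should change ahead of H6-C1. The forecaster expected the step to be mildly uphill, so the transition state should sit roughly midway and count as central.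

Now to the calculation. Unless something else is named, barriers are counted from the complex of the two partners and given in electronic energy, in the gas phase, at B3LYP-D3(BJ)/def2-SVP. Bond orders are Wiberg bond orders in the IAO basis and charges are IAO charges.

Follow H6 and H8 along the path, each between its old partner and its new one. 5% into the stretch of the path in which the bonds change, the electronic energy at B3LYP-D3(BJ)/def2-SVP in the gas phase stands at 11.5 kcal/mol above the complex of the two partners; H6-C1 is 1.89 Å long (bond order 0.06), H8-O7 is 1.63 Å long (0.10), H6-C6 is 1.11 Å long (0.89), O8-H8 is 0.98 Å long (0.77).

Where does the transition state lie? The transition state lies at 50% of the stretch of the path in which the bonds change.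

How high does that saddle point stand? The calculation gives a barrier that comes to 36.8 kcal/mol in electronic energy above the complex of the two partners at ωB97M-V/def2-TZVP//B3LYP-D3(BJ)/def2-SVP in the gas phase. Beside it stands a barrier that comes to 30.7 kcal/mol in electronic energy above the complex of the two partners at B3LYP-D3(BJ)/def2-SVP in the gas phase. The blind forecast of 38.0 kcal/mol for the barrier in electronic energy above the complex of the two partners at B3LYP-D3(BJ)/def2-SVP in the gas phase lies 7.3 kcal/mol over the calculated value.

How far have the four bonds moved at that point? The blind forecast that the transition state would be central holds: at the transition state the four forming and breaking bonds stand, on average, at 51% of their change in bond order; under 40% counts as early and over 60% as late, so it is central; the per cent of the stretch measures something else, the place on the way.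

Is the change one stage or several? The blind forecast that the path would run in one stage holds: along the path the bonds change in one stage.

And the sequence of O8-H8 and H6-C1? The forecast that O8-H8 would change before H6-C1 along the path stays open: the calculation does not settle it.

Now look at C1 and O7 on the far side of the saddle point. 76% into the stretch of the path in which the bonds change, the electronic energy at B3LYP-D3(BJ)/def2-SVP in the gas phase stands at 18.6 kcal/mol above the complex of the two partners; H6-C1 is 1.12 Å long (bond order 0.82), H8-O7 is 0.99 Å long (0.72), H6-C6 is 1.70 Å long (0.11), O8-H8 is 1.50 Å long (0.15). The path goes on beyond the point at 76% of that stretch: the energy there is still 15.8 kcal/mol above the minimum at the product end of the path. Last comes a reaction energy of 2.8 kcal/mol in electronic energy between the minima at the two ends of the path at B3LYP-D3(BJ)/def2-SVP in the gas phase.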